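A: Charge was what the forecaster thought of on seeing the structures alone.

B: Which structures?

A: These: `O[C@H](c1ccccn1)C1(c2ccc(C(F)(F)F)cc2)C[N:9](CCC[CH2:7][Br:3])C1>>O[C@H](c1ccccn1)C1(c2ccc(C(F)(F)F)cc2)C[N+:9]2(CCC[CH2:7]2)C1.[Br-:3]`. In kind, the step is a ring closure in which an amine displaces bromide from its own chain.

B: What did the forecaster make of the charge?

A: The forecaster reasoned that a neutral molecule would turn into an ion pair, and that attraction within the molecule would have to pay for separating the charges. It expected a fairly late, strongly polarised transition state, with bromide carrying a large negative charge.

B: And the ring closure itself?

A: The forecaster judged that the four-carbon tether would let N9 reach C7 at low cost. It expected the angle at C7 between the incoming nitrogen and the leaving bromine to fall somewhat short of linear, and it expected that bend to be modest for a five-membered closure.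

B: What might have worked against the nitrogen?

A: The forecaster thought the azetidine nitrogen a somewhat weaker nucleophile than an open tertiary amine, because its lone pair would have more s character. It judged the aryl group bearing the trifluoromethyl group too remote to have more than a small effect.

B: Any help for the departing bromide?

A: The forecaster expected limited help from the hydroxyl group. It reasoned that the pull of the ammonium centre would also keep the barrier below that of a comparable intermolecular reaction.

B: And the two bonds?

A: It expected C7-Br3 to be much stretched, and it reasoned that the tether and the late character would bring N9 fairly close to C7.

B: What stands behind the numbers?

A: The neural network potential OrbMol v2 gave energies and geometries alike. All is gas phase and electronic energy, with the minimum at the reactant end of the path as the zero, unless said otherwise.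

B: How high is the step?

A: The step has a barrier of 24.6 kcal/mol. The blind forecast of 23.0 kcal/mol for the barrier turned out 1.6 kcal/mol too low. Only one starting conformer was followed.

B: And the balance between the two sides?

A: That comes to a reaction energy of -0.1 kcal/mol, between the minima at the two ends of the path, where the products lie together as an ion pair.

B: Now the bonds.

A: GFN2-xTB supplied the Wiberg bond orders. The calculation finds an N9-C7 bond order of 0.32 at the transition state and a C7-Br3 bond order of 0.56. By these bond orders, the transition state lies earlier than the fairly late one that the forecaster expected.

B: What lengths go with those, for C7-Br3?

A: The optimised structures give C7-Br3 at 1.96 Å at the reactant end of the path and C7-Br3 at 2.48 Å at the transition state. The forecast of 2.55 Å for C7-Br3 turned out 0.07 Å too long.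

B: And N9-C7?

A: Computed, that bond stands with N9-C7 at 1.50 Å at the product end of the path and N9-C7 at 2.03 Å at the transition state. The forecast of 2.05 Å for N9-C7 turned out 0.02 Å too long. The potential was trained to reproduce ωB97M-V/def2-TZVPD results.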